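Two bonds have to be made in `[CH:5]#[N+:1][NH-:8].COC(=O)[C:3](C1CC1)=[O:9]>>COC(=O)[C@:3]1(C2CC2)[NH:8][N:1]=[CH:5][O:9]1`: C5-O9 and N8-C3. No bond of the drawing is lost outright. O9-C3 drops to a single bond in the same step, and C5-N1, drawn triple on the left, is drawn double on the right. N1-N8 is drawn single on both sides. One molecule, `[CH:5]#[N+:1][NH-:8]`, is a chain of three heavy atoms: C5 carries one hydrogen and is joined to N1, which bears the formal positive charge, and N1 is joined to N8, which carries one hydrogen and the formal negative charge. The other, `COC(=O)[C:3](C1CC1)=[O:9]`, has O9 double-bonded to C3, and C3 also bears the ester group and a three-membered carbon ring. The ester group keeps its own carbonyl group unchanged. Each forming bond joins an atom of one molecule to an atom of the other: C5 takes O9, and N8 takes C3. In `COC(=O)[C@:3]1(C2CC2)[NH:8][N:1]=[CH:5][O:9]1` this closes a ring of five atoms: C3, N8, N1, C5 and O9. C3 then carries four different neighbours: O9, N8, the ester group and the three-membered ring. N1 and C5 are joined by the double bond of the ring, the formal charges of the left side are gone, and N8 keeps its hydrogen.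

The step drawn here, read from left to right, is a 1,3-dipolar cycloaddition of a nitrile imine to a carbonyl group.

Bond orders are Wiberg bond orders in the IAO basis. The setting, unless another is named: electronic energy, B3LYP-D3(BJ)/def2-SVP, the gas phase, with a barrier measured from the complex of the two partners. The path has a single stage. The atoms to look at along it are C5 with O9 and N8 with C3. 4% into the stretch of the path in which the bonds change, the electronic energy at B3LYP-D3(BJ)/def2-SVP in the gas phase stands at 4.3 kcal/mol above the complex of the two partners; C5-O9 is 2.48 Å long (bond order 0.05), N8-C3 is 2.53 Å long (0.08).

Where does the transition state lie? The transition state lies at 40% of the stretch of the path in which the bonds change. How high does it stand? The calculation finds a barrier that comes to 10.5 kcal/mol above the complex of the two partners, in electronic energy at B3LYP-D3(BJ)/def2-SVP in the gas phase. Beside that comes a barrier that comes to 10.8 kcal/mol above the complex of the two partners, in electronic energy at ωB97M-V/def2-TZVP//B3LYP-D3(BJ)/def2-SVP in the gas phase. How far have the two forming bonds come at this saddle point? The two forming bonds have made 28% of their change in bond order at the transition state, on average: by that measure (under 40% early, over 60% late) it is early; where it lies on the way, in per cent of the stretch, is another measure.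

Then C5 and O9, and N8 and C3, come into view once more. 50% into the stretch of the path in which the bonds change, the electronic energy at B3LYP-D3(BJ)/def2-SVP in the gas phase stands at 9.2 kcal/mol above the complex of the two partners; C5-O9 is 1.89 Å long (bond order 0.43), N8-C3 is 2.15 Å long (0.38). From the point at 50% of that stretch the energy has 48.4 kcal/mol yet to fall to the minimum at the product end of the path. The calculation gives a reaction energy of -39.2 kcal/mol between the minima at the two ends of the path, in electronic energy at B3LYP-D3(BJ)/def2-SVP in the gas phase.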